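`O=[c:9]1[o:4][c:7](-c2ccco2)[n:3][s:2]1>>O=[C:9]=[O:4].c1coc([C:7]#[N+:3][S-:2])c1`

`O=[c:9]1[o:4][c:7](-c2ccccc2Cl)[n:3][s:2]1>>O=[C:9]=[O:4].Clc1ccccc1[C:7]#[N+:3][S-:2]`

The two reactions shown share their class: either one, taken from left to right as drawn, is a loss of carbon dioxide from a 1,3,4-oxathiazol-2-one to a nitrile sulfide.

The single change between the two structures is the group on C7: a 2-furyl ring in the 2-furyl member, a 2-chlorophenyl ring in the 2-chlorophenyl member. On the left-hand side of each reaction stands one molecule, a five-membered ring of S2, C9, O4, C7 and N3, with a carbonyl oxygen outside the ring on C9. On the right-hand side stand two molecules: carbon dioxide, made up of C9, O4 and that carbonyl oxygen, and an open chain of C7, N3 and S2, with a formal positive charge on N3 and a formal negative charge on S2. In both members C7-O4 and S2-C9 break. C9-O4, a ring bond on the left-hand side, is a double bond on the right-hand side, and C7-N3 is a triple bond there. The changed group is bonded directly to C7 on each side, on an atom whose bonds change. The 2-furyl ring joins C7 through the carbon next to its ring oxygen. In the 2-chlorophenyl member the chlorine stands on the ring carbon next to the one bonded to C7, further off from the atoms whose bonds change.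

The reaction energies compared come from the single level B3LYP-D3(BJ)/def2-SVP, for the gas phase; two reaction energies within 1.0 kcal/mol of each other are too close to call; otherwise the more negative one is named as the lower; right-hand side less left-hand side, taken between the separate, relaxed molecules of the two sides: that is either member's reaction energy; neither kind of energy has structures of its own: structures and harmonic frequencies are those of B3LYP-D3(BJ)/def2-SVP; each free energy is that of ideal gases at 1 atm and 298.15 K; both reactions split one molecule into two; the entropy gained with the new free motion enters only the free energy, with a minus sign.

The 2-furyl member's reaction energy in electronic energy amounts to 13.2 kcal/mol, the 2-chlorophenyl member's to 10.4 kcal/mol; the two differ by 2.8 kcal/mol, with the 2-chlorophenyl member the lower.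

In free energy, -0.7 kcal/mol is computed as the reaction energy of the 2-furyl member, -3.2 kcal/mol as that of the 2-chlorophenyl member, so that the 2-chlorophenyl member lies 2.5 kcal/mol lower.

The difference, the 2-chlorophenyl member's reaction energy less the 2-furyl member's, is what a formal exchange would cost or give: the 2-chlorophenyl member's reaction forwards together with the 2-furyl member's backwards.

From electronic energy to free energy, -13.9 kcal/mol is the shift of the 2-furyl member's reaction energy and -13.6 kcal/mol that of the 2-chlorophenyl member's; the difference reads -2.8 kcal/mol in electronic energy and -2.5 kcal/mol in free energy and so changes by 0.3 kcal/mol.

From 157 reactions of this class 189 pairs were formed and counted: signs aside, the median is 14.0 kcal/mol for a reaction energy's shift and 0.2 kcal/mol for a difference's change, and 0.5 kcal/mol bounds the change in eight pairs out of ten; for the 50 pairs that can be ranked in electronic energy, the ranking in free energy is the same in 43, reversed in none and too close to call in 7; this pair is part of that count.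

If the pair is a new one of this class, the difference in electronic energy serves as the estimate in free energy, to within 0.5 kcal/mol eight times out of ten; the lower member stays the lower in 43 of 50 pairs that can be ranked; the 0.2 kcal/mol of a difference compares with 14.0 kcal/mol for a reaction energy on its own: at least double; agreement between the two settings is counted; the accuracy of the harmonic treatment is a separate matter.

In this pair the difference changes by 0.3 kcal/mol, within the rule's 0.5 kcal/mol; the ranking is the same both times: the 2-chlorophenyl member lies lower in electronic energy and in free energy.

How often such an estimate holds was counted on some computed cases of the class; for further cases it may hold less often.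

On the same geometries ωB97M-V/def2-TZVP gives electronic reaction energies of +21.8 kcal/mol for the 2-furyl member and +17.9 kcal/mol for the 2-chlorophenyl member. In free energy that makes +7.9 kcal/mol for the 2-furyl member and +4.3 kcal/mol for the 2-chlorophenyl member, so the sign there depends on the level.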